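`COC(=O)[C:3]1=[CH:5][C@@H:2]2[C@@H](OC)C[C@H:7]1[O:9][C:8]2=O`

A methyl ester group on C3 and a methoxy group on the carbon next to C2 flank the reacting atoms of the step `COC(=O)[C:3]1=[CH:5][C@@H:2]2[C@@H](OC)C[C@H:7]1[O:9][C:8]2=O>>COC(=O)[C:3]1=[CH:7]C[C@H](OC)[CH:2]=[CH:5]1.O=[C:8]=[O:9]`. In the reactant, C2 and C7 are the bridgeheads of a bicyclic lactone, and three two-atom bridges join them. One bridge is the alkene C3=C5, with the ester carbon on C3. A second is the saturated pair of carbons: the one with the methoxy group is bonded to C2, and the methylene carbon is bonded to C7. The third is the lactone unit, in which the carbonyl carbon C8 is bonded to C2 and the ring oxygen O9 is bonded to C7. The step drawn here, read from left to right, is a retro-Diels-Alder loss of carbon dioxide from the bicyclic adduct of a 2-pyrone and an alkene. Two bonds break, C2-C8 and C7-O9, and the third bridge departs as carbon dioxide. O9-C8 rises to a double bond. C5-C3 drops to a single bond, while C2-C5 and C3-C7 each rise to a double bond. The remaining product keeps a six-membered carbon ring, now with two carbon-carbon double bonds.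

How high is the saddle point between these two ends, and how does that number depend on the way it is counted? Barriers are counted from the reactant at its lowest located minimum; unless something else is named they are given in electronic energy, in the gas phase, at ωB97M-V/def2-TZVP//B3LYP-D3(BJ)/def2-SVP. On that footing, the calculation finds a barrier of 38.1 kcal/mol in electronic energy above the reactant at its lowest located minimum at ωB97M-V/def2-TZVP//B3LYP-D3(BJ)/def2-SVP in the gas phase. Which number belongs to each kind of energy? With zero-point energy included, the step has a barrier of 35.3 kcal/mol in electronic energy with zero-point energy above the reactant at its lowest located minimum at ωB97M-V/def2-TZVP//B3LYP-D3(BJ)/def2-SVP in the gas phase. Next comes a barrier of 35.7 kcal/mol in enthalpy above the reactant at its lowest located minimum at ωB97M-V/def2-TZVP//B3LYP-D3(BJ)/def2-SVP in the gas phase. The step then shows a barrier of 35.2 kcal/mol in free energy (harmonic, 1 atm) above the reactant at its lowest located minimum at ωB97M-V/def2-TZVP//B3LYP-D3(BJ)/def2-SVP in the gas phase. The treatment of low modes gives a barrier of 35.0 kcal/mol in free energy (low modes after Grimme, 1 atm) above the reactant at its lowest located minimum at ωB97M-V/def2-TZVP//B3LYP-D3(BJ)/def2-SVP in the gas phase. The standard state of a free energy for a dissolved species is the reference concentration to which that free energy is tied. With that reference, the computed values are a barrier of 35.2 kcal/mol in free energy (harmonic, 1 M) above the reactant at its lowest located minimum at ωB97M-V/def2-TZVP//B3LYP-D3(BJ)/def2-SVP in the gas phase and a barrier of 35.0 kcal/mol in free energy (low modes after Grimme, 1 M) above the reactant at its lowest located minimum at ωB97M-V/def2-TZVP//B3LYP-D3(BJ)/def2-SVP in the gas phase.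

What happens when the structures stay fixed and the method of the energy changes? On the geometries optimised at B3LYP-D3(BJ)/def2-SVP, the saddle point's and those of the minima on both sides, the barrier in electronic energy above the reactant at its lowest located minimum in the gas phase comes to 31.5 kcal/mol at B3LYP-D3(BJ)/def2-SVP, 38.4 kcal/mol at M06-2X/def2-TZVP, 36.0 kcal/mol at ωB97X-D/6-311+G(d,p), 38.6 kcal/mol at ωB97X-D/def2-SVP and 38.1 kcal/mol at ωB97M-V/def2-TZVP. Each of the other levels can also be set against the level of the geometries. Going from B3LYP-D3(BJ)/def2-SVP to M06-2X/def2-TZVP//B3LYP-D3(BJ)/def2-SVP, in electronic energy in the gas phase, raises the barrier, counted from the reactant at its lowest located minimum, by 6.9 kcal/mol. Going from B3LYP-D3(BJ)/def2-SVP to ωB97X-D/6-311+G(d,p)//B3LYP-D3(BJ)/def2-SVP, in electronic energy in the gas phase, raises the barrier, counted from the reactant at its lowest located minimum, by 4.5 kcal/mol. Going from B3LYP-D3(BJ)/def2-SVP to ωB97X-D/def2-SVP//B3LYP-D3(BJ)/def2-SVP, in electronic energy in the gas phase, raises the barrier, counted from the reactant at its lowest located minimum, by 7.1 kcal/mol.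

Continuum models of a surrounding solvent come last. Going from the gas phase to a conductor-like polarizable continuum model of acetonitrile at B3LYP-D3(BJ)/def2-SVP, in electronic energy, moves the barrier, counted from the reactant at its lowest located minimum, by 0.6 kcal/mol, which counts as about the same, and going from the gas phase to the SMD (solvation model based on density) continuum model of acetonitrile at B3LYP-D3(BJ)/def2-SVP, in electronic energy, moves the barrier, counted from the reactant at its lowest located minimum, by 0.4 kcal/mol, which counts as about the same. For the second solvent, going from the gas phase to a conductor-like polarizable continuum model of toluene at B3LYP-D3(BJ)/def2-SVP, in electronic energy, moves the barrier, counted from the reactant at its lowest located minimum, by 0.3 kcal/mol, which counts as about the same, and going from the gas phase to the SMD (solvation model based on density) continuum model of toluene at B3LYP-D3(BJ)/def2-SVP, in electronic energy, moves the barrier, counted from the reactant at its lowest located minimum, by 0.1 kcal/mol, which counts as about the same.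

Where does the step lead? The path has a reaction energy in electronic energy between the minima at the two ends of the path at B3LYP-D3(BJ)/def2-SVP in the gas phase that comes to -7.8 kcal/mol. It also has a reaction energy in electronic energy between the minima at the two ends of the path at ωB97M-V/def2-TZVP//B3LYP-D3(BJ)/def2-SVP in the gas phase that comes to -4.9 kcal/mol.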